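A: On seeing `[H]/N=[C:1]1/[C:7](N)([CH3:3])[CH:9]1C` the forecaster thought of a three-membered ring that opens while a methyl group shifts to the neighbouring carbon.

B: Let me read the drawing myself. The ring consists of C1, C7 and C9. C1 bears the exocyclic imine nitrogen, C7 bears the amino group and the methyl carbon C3, and C9 bears a hydrogen and a second methyl group. What has to change to reach `[H]/N=[C:1](\[C:7](N)=[CH:9]\C)[CH3:3]`?

A: Four things. C1-C9 breaks, which opens the ring. C3-C7 breaks and C3-C1 forms, which puts the methyl group on the imine carbon. C7-C9 rises to a double bond. The reacting atoms C1, C3, C7 and C9 make a ring of four atoms at the saddle point.

B: How did the forecaster reason toward a barrier?

A: The forecaster reasoned that opening a ring and shifting a methyl group in one motion is demanding. It reasoned that the migrating methyl has no lone pair and no pi system to bridge with, so the region around C3, C7 and C1 should be weakly bound. The amino group on C7 was expected to steady positive character there as C3 leaves, and the imine on C1 was expected to take up what develops at C1. The forecaster judged that these helps would only moderate the cost, so it expected a barrier that stays large.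

B: And the geometry?

A: The forecaster thought that the ring bond C1-C9 would have to be essentially gone before the migration could pay off. C3-C7 was expected to be stretched but partly intact. With the ring open and the enamine taking shape, the forecaster concluded that the transition state should be late.

B: Now the saddle point itself. What distances does the calculation give?

A: It gives lengths of 1.97 Å for C3-C7 and 2.40 Å for C1-C9 and 2.06 Å for C3-C1 at the transition state. On the two breaking bonds: C1-C9 at the transition state, 2.40 Å, is longer than C3-C7, 1.97 Å.

B: Distances alone are one measure. Are there bond orders?

A: Yes, and a word on terms: by bond order is meant the Wiberg bond order in the IAO basis, by charge the IAO charge, at B3LYP-D3(BJ)/def2-SVP on the data set's geometries. The calculation gives C3-C7 with a bond order of 0.45 at the transition state, C1-C9 with a bond order of 0.30 and C3-C1 with a bond order of 0.37. The bond that becomes the alkene appears as C7-C9 with a bond order of 1.21.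

B: What share of its change has each made?

A: On the breaking bonds: C3-C7 has made 55% of its change in bond order, and C1-C9 has made 70% of its change in bond order. On the new bond: C3-C1 has made 37% of its change in bond order. For the ring bond and the new bond: C1-C9 is further along than C3-C1 at the transition state. Averaged, the three forming and breaking bonds have made 54% of their change in bond order on average at the transition state.

B: And the charges on the four reacting atoms?

A: The calculation gives C3 with a charge of -0.42 e and C9 with a charge of -0.36 e. The other two atoms come out as C1 with a charge of 0.18 e and C7 with a charge of 0.17 e.

B: Then the energies. Under what convention?

A: For all of them, the level is B3LYP-D3/TZVP in the gas phase and the energies are given in electronic energy, unless something else is named; a barrier is counted from the reactant as the data set optimised it on its own. The energies are the RGD1 data set's own, at B3LYP-D3/TZVP; the set assigned the saddle point to this reaction with a trained classifier and reports no path followed from it at a DFT level; bond orders and charges are ours, at B3LYP-D3(BJ)/def2-SVP on the data set's geometries. The data set lists this step in the opposite direction: the side told here as the reactant is the one that it lists as the product, and the barrier told here is counted from the data set's own energies of the saddle point and of that side.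

B: How high is the climb?

A: The calculation gives a 75.9 kcal/mol barrier in electronic energy at B3LYP-D3/TZVP in the gas phase (above the reactant as the data set optimised it on its own).

B: And the balance between the two sides?

A: It gives a reaction energy of -28.1 kcal/mol in electronic energy at B3LYP-D3/TZVP in the gas phase (between the molecules of the two sides, each as the data set optimised it on its own). For the way back the calculation gives a 104.0 kcal/mol reverse barrier in electronic energy at B3LYP-D3/TZVP in the gas phase (above the product as the data set optimised it on its own).

B: Let us go through the forecast item by item. The methyl bond to C7?

A: On that length: the blind forecast of 1.95 Å for C3-C7 at the transition state came out 0.02 Å too short, which counts as a hit.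

B: The ring bond?

A: On that length: the forecast of 2.35 Å for C1-C9 came out 0.05 Å too short, which counts as a hit.

B: The position of the transition state?

A: On the position: the blind forecast that the transition state would be late does not hold: the transition state is central.

B: And the barrier?

A: On the barrier: the blind forecast of 48.0 kcal/mol for the barrier in electronic energy at B3LYP-D3/TZVP in the gas phase (above the reactant as the data set optimised it on its own) came out 27.9 kcal/mol too low.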